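`C[N:7]=[N+:9]=[N-:2].CC(C)[C:8](C)=[CH2:1]`

Take nothing here on trust, the drawing included. The bonds that have to be made are N7-C1 and N2-C8, and the reaction that asks for them is drawn as `C[N:7]=[N+:9]=[N-:2].CC(C)[C:8](C)=[CH2:1]>>CC(C)[C@:8]1(C)[N:2]=[N:9][N:7](C)[CH2:1]1`. The step drawn here, read from left to right, is a 1,3-dipolar cycloaddition of an azide to an alkene. C1-C8 drops to a single bond, and N7-N9 drops to a single bond too. Between N9 and N2 the drawing shows a double bond on both sides of the arrow.

Check the atoms one at a time. N7 carries the methyl group of the azide, N9 stands in the middle of the chain with the formal positive charge, and N2 is the chain's end with the formal negative charge. C1 is the methylene end of the alkene; C8 carries a methyl group and an isopropyl group. On the right of the arrow the formal charges are gone, and C8, N2, N9, N7 and C1 make a ring of five atoms. C8 now has four different neighbours: N2, C1, the methyl group and the isopropyl group. C1 keeps its two hydrogens.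

Any height quoted from here on needs its terms: unless something else is named, an energy here is an electronic energy at B3LYP-D3(BJ)/def2-SVP in the gas phase and a barrier is counted from the complex of the two partners. Any talk of bond change needs a yardstick as well: the bond orders are of Wiberg's kind, in the IAO basis.

How far apart do N7 and C1 stand, and N2 and C8, near the start of the stretch in which those bonds change? 3% into the stretch of the path in which the bonds change, the electronic energy at B3LYP-D3(BJ)/def2-SVP in the gas phase stands at 12.6 kcal/mol above the complex of the two partners; N7-C1 is 2.51 Å long (bond order 0.06), N2-C8 is 2.62 Å long (0.05).

Where does the transition state lie? The transition state is reached at 41% of the stretch of the path in which the bonds change. How high does that point stand? The calculation finds a 21.3 kcal/mol barrier above the complex of the two partners, in electronic energy at B3LYP-D3(BJ)/def2-SVP in the gas phase. A second level gives a 25.5 kcal/mol barrier above the complex of the two partners, in electronic energy at ωB97M-V/def2-TZVP//B3LYP-D3(BJ)/def2-SVP in the gas phase.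

How far have the two forming bonds come at that point? At the transition state the two forming bonds stand, on average, at 34% of their change in bond order; under 40% counts as early and over 60% as late, so it is early; the per cent of the stretch measures something else, the place on the way. The path has a single stage.

Past the transition state, what do N7-C1 and N2-C8 measure? 75% into the stretch of the path in which the bonds change, the electronic energy at B3LYP-D3(BJ)/def2-SVP in the gas phase stands at 6.9 kcal/mol above the complex of the two partners; N7-C1 is 1.78 Å long (bond order 0.76), N2-C8 is 1.87 Å long (0.72). From the point at 75% of that stretch the energy has 30.5 kcal/mol yet to fall to the minimum at the product end of the path. For the whole step, the calculation has a reaction energy that comes to -23.6 kcal/mol between the minima at the two ends of the path, in electronic energy at B3LYP-D3(BJ)/def2-SVP in the gas phase.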